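In `c1(cc2sc(nc2cc1)NC(N(C[CH:7]=[CH2:8])c1[c:1]cc(cc1C(=O)OC)C(=O)O)=O)Cl>>s1c2c(nc1NC(N1C[C@@H:7]([CH2:8])[c:1]3cc(cc(c31)C(=O)OC)C(=O)O)=O)ccc(c2)Cl`, the one bond that has to be made is C7-C1, no bond has to be broken outright, and C8-C7 turns into a single bond. C1 is a ring carbon with an unpaired electron and no hydrogen. One of its ring neighbours carries a hydrogen; the other bears the nitrogen. That nitrogen holds the allyl group, in which a methylene carbon links it to C7, and C8 is the terminal carbon of the double bond. The same nitrogen also holds a carbonyl group, which is joined through a second nitrogen to the chlorinated benzothiazole. In the product, C7 bears C8 as a methylene group with the unpaired electron, outside the new ring. Read left to right, the step is a five-membered ring closure by an aryl radical onto an allyl group.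

The ester group stands on the ring carbon beyond the nitrogen-bearing carbon, and the carboxylic acid group stands on the carbon next but one to C1. Do these groups bear on the step? The structures alone leave that open. What can be asked of the calculation is more direct: how far apart are C7 and C1 at the transition state, and what has become of the double bond there? The computed saddle point has a C7-C1 distance of 2.29 Å in the transition state and C8-C7 at 1.35 Å at the saddle point. The reactant supplies the reference for the double bond, with C8-C7 at 1.33 Å in the path's first minimum. Both bonds can be read against C7-C1 at 1.52 Å in the path's last minimum and C8-C7 at 1.48 Å at the product end of the path.

How high, then, is this transition state, and where does the product lie? Both geometries and energies rest on the neural network potential OrbMol v2. For the energies, the scale is gas-phase free energy (low modes treated after Grimme, 1 atm and 298 K), from the starting minimum. The computation returns a barrier that comes to 2.1 kcal/mol. For the step as drawn there is a reaction energy that comes to -33.4 kcal/mol from one end of the path to the other. A single starting conformer stands behind the barrier. The potential was fitted to ωB97M-V in def2-TZVPD.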